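The five-membered ring of `Br[c:9]1[cH:2][cH:7]o[cH:4]1` holds one oxygen atom, flanked by C7 and C4. Bromine stands on C9, the neighbour of C4, and C2 lies between C9 and C7. In `O=C1C=CC(=O)[C:8](F)=[CH:5]1` the carbon-carbon double bond C8-C5 bears fluorine on C8 and a hydrogen on C5, and each of these carbons is joined to a carbonyl carbon of the six-membered ring. The labelled reaction is `Br[c:9]1[cH:2][cH:7]o[cH:4]1.O=C1C=CC(=O)[CH:5]=[C:8]1F>>O=C1C=CC(=O)[C@@H:5]2[C@H:4]3O[C@H:7]([CH:2]=[C:9]3Br)[C@:8]12F`. C7-C8 forms and C4-C5 forms, so the ring oxygen ends as a bridge between C7 and C4. C7-C2 drops to a single bond, C9-C4 drops to a single bond, C8-C5 drops to a single bond, and C2-C9 rises to a double bond. At the transition state the reacting atoms make a ring of six atoms, and the approach is endo.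

The forecaster reasoned that the two carbonyl groups and the fluorine would pull electron density out of the reacting double bond. It reasoned that this should ease the climb. The five-membered ring was expected to react reluctantly because it would give up the stabilisation of its cyclic conjugation, and the bromine was expected to be of no help. The same loss and the cost of the bridged bicycle were expected to offset part of the gain from turning two pi bonds into two sigma bonds.

For what follows, energies are given in electronic energy at ωB97M-V/def2-TZVP//B3LYP-D3(BJ)/def2-SVP in the gas phase, unless something else is named, and a barrier is counted from the separated molecules. The saddle point then stands as a 16.7 kcal/mol barrier in electronic energy above the separated molecules at ωB97M-V/def2-TZVP//B3LYP-D3(BJ)/def2-SVP in the gas phase. On this height, the blind forecast of 16.0 kcal/mol for the barrier in electronic energy above the separated molecules at ωB97M-V/def2-TZVP//B3LYP-D3(BJ)/def2-SVP in the gas phase was 0.7 kcal/mol too low, which counts as a hit. The product side enters as a reaction energy in electronic energy between the separate, relaxed molecules of the two sides at ωB97M-V/def2-TZVP//B3LYP-D3(BJ)/def2-SVP in the gas phase that comes to -12.7 kcal/mol. The blind forecast of -14.0 kcal/mol for the reaction energy in electronic energy between the separate, relaxed molecules of the two sides at ωB97M-V/def2-TZVP//B3LYP-D3(BJ)/def2-SVP in the gas phase was 1.3 kcal/mol too low, which counts as a hit.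

The starting point of the count is the next setting. The two partners also form a complex, and from it the same saddle point is reached over a 24.4 kcal/mol barrier in electronic energy above the complex of the two partners at ωB97M-V/def2-TZVP//B3LYP-D3(BJ)/def2-SVP in the gas phase. At the level of the geometry itself, counted from the complex of the two partners the barrier in electronic energy at B3LYP-D3(BJ)/def2-SVP in the gas phase is 10.0 kcal/mol higher than counted from the separated molecules. One caution: in a basis of this size each partner borrows the other's basis functions once the two are close, which lowers the complex and the transition state by a few kcal/mol against the separated molecules (basis-set superposition).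

The level of theory is the other setting, and with the saddle point and the minima on both sides kept as optimised at B3LYP-D3(BJ)/def2-SVP, the barrier in electronic energy above the separated molecules in the gas phase comes to 14.6 kcal/mol at B3LYP-D3(BJ)/def2-SVP, 26.0 kcal/mol at B3LYP/6-31G(d), 14.3 kcal/mol at M06-2X/6-31G(d), 16.0 kcal/mol at ωB97X-D/def2-SVP and 16.7 kcal/mol at ωB97M-V/def2-TZVP. Against the geometry's own level each shift can be stated separately. For the first alternative, in electronic energy in the gas phase, the change from B3LYP-D3(BJ)/def2-SVP to B3LYP/6-31G(d)//B3LYP-D3(BJ)/def2-SVP raises the barrier, counted from the separated molecules, by 11.3 kcal/mol. Next, in electronic energy in the gas phase, the change from B3LYP-D3(BJ)/def2-SVP to M06-2X/6-31G(d)//B3LYP-D3(BJ)/def2-SVP moves the barrier, counted from the separated molecules, by 0.3 kcal/mol, which counts as about the same. Finally, in electronic energy in the gas phase, the change from B3LYP-D3(BJ)/def2-SVP to ωB97X-D/def2-SVP//B3LYP-D3(BJ)/def2-SVP raises the barrier, counted from the separated molecules, by 1.4 kcal/mol.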